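`O=[C:2]1[CH2:4][C@@H:3](c2ccccc2F)[O:7]1`

Notes to self, starting from the drawing: the carbonyl carbon C2 carries the exocyclic oxygen and has the methylene carbon C4 next to it, while C3 carries an ortho-fluorophenyl group, one hydrogen and the ring oxygen O7. The step as drawn: `O=[C:2]1[CH2:4][C@@H:3](c2ccccc2F)[O:7]1>>O=[C:2]=[CH2:4].Fc1ccccc1[CH:3]=[O:7]`. The step drawn here, read from left to right, is a [2+2] cycloreversion of a beta-lactone to a ketene and a carbonyl compound. The reactant has a four-membered ring, running C2, C4, C3, O7 and back to C2. C4-C3 and O7-C2 are opposite edges of that ring, one carbon-carbon and one carbon-oxygen, and both break. C4-C2 rises to a double bond, and C3-O7 rises to a double bond. One product is ketene, with C4 as its methylene end and C2 as its central carbon, bearing the oxygen. The other is ortho-fluorobenzaldehyde, with C3 as the aldehyde carbon and O7 as the aldehyde oxygen. The fluorine stands on the aromatic carbon adjacent to the one bonded to C3. C3 is a stereocentre in the reactant and is none in the aldehyde. The barriers told here are electronic energies, all at B3LYP-D3(BJ)/def2-SVP; barriers are heights above the reactant at its lowest located minimum; every structure stays as optimised in the gas phase; a solvent model changes the energy alone. For this step the calculation gives a barrier of 50.5 kcal/mol in a conductor-like polarizable continuum model of acetonitrile and of 51.4 kcal/mol in the SMD (solvation model based on density) continuum model of acetonitrile: a change of +0.9 kcal/mol. Across the 167 steps counted in this class, this change of model moves the barrier by +0.5 kcal/mol in the median; +0.3 kcal/mol to +0.8 kcal/mol covers eight of ten steps; this step belongs to those counted and lies above that span. For a further step that belongs to this class, the barrier in the SMD model of acetonitrile is estimated as the one in the conductor-like model of acetonitrile plus 0.5 kcal/mol, plus or minus 0.3 kcal/mol, the farthest that the span runs from its median; the margin is as wide as the shift scatters in the class and says nothing of a model's accuracy; at 0.3 kcal/mol the margin is over half of the median's 0.5 kcal/mol: the rule says which way the barrier shifts rather than how far. Carried out on this step, the rule gives 50.5 kcal/mol plus 0.5 kcal/mol, that is 51.0 kcal/mol, beside 51.4 kcal/mol computed in the SMD model of acetonitrile; the gap, 0.4 kcal/mol, lies outside the margin; with nothing added the gap would be 0.9 kcal/mol.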